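Student: In this reaction two hydrogens move and a carbon-nitrogen bond is made, so where along the path does each of these things happen?

Let us begin at the reactant end, with the two molecules as drawn. One is `C[C:5](=[O:10])[NH:12][CH2:3][OH:7]`, an amide whose nitrogen N12 carries the carbon C3, and C3 in turn holds the hydrogen H3 and the hydroxyl group made of O7 and H7. The other is `[NH:11]=[CH2:6]`, with a double bond between N11 and C6. The product is `C[C:5]([OH:10])([NH:11][CH3:6])[NH:12][CH:3]=[O:7]`.

Compare the drawings and the list of changes writes itself. H3 moves from carbon to carbon: C3-H3 breaks and C6-H3 forms. H7 moves from oxygen to oxygen: O7-H7 breaks and O10-H7 forms. The nitrogen of the small molecule attaches to the amide carbon, which means that C5-N11 forms. Around these events, C3-O7 rises to a double bond, C5-O10 drops to a single bond, and C6-N11 drops to a single bond. What was an amide carbon ends up bearing a hydroxyl group and two nitrogens, and what was a hydroxymethyl carbon ends up as a formyl group.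

The drawings leave several things open. How high is the barrier? Where on the path does the transition state lie? Do the two hydrogen transfers run side by side, or one after the other?

Two conventions come in at this point. For the energies, what follows is electronic energy at B3LYP-D3(BJ)/def2-SVP in the gas phase wherever nothing else is named, with each barrier counted from the complex of the two partners. For the bonds, by bond order is meant the Wiberg bond order in the IAO basis, by charge the IAO charge.

Now walk along the path and stop partway up the climb, keeping an eye on the two hydrogens and on the gap between C5 and N11. At this stop, 49% into the stretch of the path in which the bonds change, the electronic energy at B3LYP-D3(BJ)/def2-SVP in the gas phase stands at 30.6 kcal/mol above the complex of the two partners; C6-H3 is 1.61 Å long (bond order 0.18), O10-H7 is 1.62 Å long (0.15), C5-N11 is 2.17 Å long (0.16), C3-H3 is 1.18 Å long (0.74), O7-H7 is 1.00 Å long (0.71). Set the pair of bonds that hold H3 beside the pair that hold H7 and read off for yourself how each pair stands.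

The next thing to look for is the top. In the calculation, the transition state lies at 60% of the stretch of the path in which the bonds change. The climb to that point is a barrier in electronic energy above the complex of the two partners at B3LYP-D3(BJ)/def2-SVP in the gas phase that comes to 41.4 kcal/mol. A single-point energy on the same geometries yields a barrier in electronic energy above the complex of the two partners at ωB97M-V/def2-TZVP//B3LYP-D3(BJ)/def2-SVP in the gas phase that comes to 51.3 kcal/mol.

That brings us to your question about sequence. For the carbon-bound hydrogen against the oxygen-bound one, along the path O7-H7 lags behind C3-H3. On the receiving side, along the path O10-H7 lags behind C6-H3. As for the two bonds to H7 themselves, along the path O7-H7 and O10-H7 change together. On the overall form of the profile, the path runs in one stage.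

Finally, go to the product end and check where H7 now sits and what the contact between C5 and N11 has become. There, 99% into the stretch of the path in which the bonds change, the electronic energy at B3LYP-D3(BJ)/def2-SVP in the gas phase stands at 0.1 kcal/mol above the complex of the two partners; C6-H3 is 1.10 Å long (bond order 0.93), O10-H7 is 0.99 Å long (0.73), C5-N11 is 1.64 Å long (0.87), C3-H3 is 2.07 Å long (0.02), O7-H7 is 1.61 Å long (0.14).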